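I begin with the drawing: `[CH:2](=[CH:8]\c1ccc(cc1)N1CCCCC1)/[C:5](=O)c1cscc1.C[S-:6]>>C1CCN(CC1)c1ccc(cc1)[C@H:8](/[CH:2]=[C:5](/[O-])c1cscc1)[S:6]C`.

The forecaster pictured a soft sulfur anion adding to C8 and pushing charge onto the carbonyl oxygen. The forecaster had the structures, the bonds that change, the method and the questions, and no number.

I read the drawing for myself. C8 carries the benzene ring with the piperidine nitrogen para to it. C5 carries the oxygen and the thiophene ring. In the product, C8-S6 is a new bond. C2-C8 becomes single. C5-C2 turns into a double bond, and the bond from C5 to oxygen becomes single. The negative charge sits on sulfur in the reactants and on oxygen in the product. I commit to that reading.

As drawn, the step is a conjugate addition of a thiolate to an unsaturated carbonyl compound.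

Back to the forecaster's reasoning. The forecaster expected a strongly bound ion-dipole adduct in the gas phase. It reasoned that the barrier would have to pay for losing some of that binding and for pyramidalising C8. The forecaster argued that the piperidine nitrogen should donate through the ring and make C8 a poorer electrophile. It expected the addition to sacrifice the push-pull conjugation between ring and carbonyl. The forecaster judged that the step should be roughly thermoneutral or uphill from the adduct. It inferred a fairly late transition state, and it reasoned that the large sulfur should bond at long range. It concluded that the deactivation and the lost conjugation would raise the barrier.

Now I take the calculation. Behind the energies and geometries stands a neural network potential, OrbMol v2. The potential imitates ωB97M-V/def2-TZVPD. A small network trained on related steps at the potential's target DFT level corrected both geometries and energies. I read its energies one way: barriers count from the complex of both partners, in gas-phase electronic energy.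

How high is the climb? The computation gives a 4.0 kcal/mol barrier. The blind forecast of 9.0 kcal/mol for the barrier came out 5.0 kcal/mol too high. The barrier is counted from one conformer and arrangement of the partners, and a lower one is not ruled out.

What about the two sides? The step carries a 1.3 kcal/mol reaction energy, from one end of the path to the other.

I turn to the bonds. Charges and Wiberg bond orders were computed with GFN2-xTB. Which bonds have changed? I see a C8-S6 bond order of 0.27 at the saddle, a C2-C8 bond order of 1.53 and a C5-C2 bond order of 1.19.

Then the charge. The methanethiolate has given up electron density at the transition state, and the substrate has taken up electron density at the saddle point.

Now the new bond itself. The optimised structures put C8-S6 at 1.95 Å at the product end and C8-S6 at 2.60 Å in the transition state. The forecast of 2.40 Å for C8-S6 lay 0.20 Å too short. In one direction, forward or back, the barrier is near the error of the method. The saddle point lies below the separated partners.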